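The forecaster had the drawn structures and the bonds that change, and it had no number of the calculation. The reaction as drawn is `O=[C:5]([O:8][CH3:9])[NH:6]O>>O[NH:6][CH3:9].O=[C:5]=[O:8]`. On the left, C5 carries a carbonyl oxygen, the oxygen O8 and the nitrogen N6; O8 carries the methyl carbon C9, and N6 carries a hydrogen and a hydroxyl group. On the right, the methyl carbon stands on nitrogen in `[CH3:9][NH:6]O`, and C5 stands in `O=[C:5]=[O:8]`. C9-O8 breaks, C9-N6 forms and N6-C5 breaks, while C5-O8 rises to a double bond. At the transition state these reacting atoms form a ring of four atoms.

What should this step cost? The forecaster reasoned that methyl would be a poor migrating group in such a shift. It reasoned that C9 would have to bridge two heteroatoms with no lone pair or pi system of its own to help. It thought that the nitrogen lone pair should become available to attack C9 as N6-C5 lengthened, and that the departing carbon dioxide should gain stability. The forecaster judged that the methyl shift and the cleavage of N6-C5 in the same step would set the height of the barrier.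

What should the saddle point look like? The forecaster expected C9 to sit roughly midway between O8 and N6, with both of its bonds long. It reasoned that N6-C5 should be stretched and unbroken because carbon dioxide would leave only once the methyl was committed to nitrogen. The forecaster concluded that the transition state would lie centrally between reactant and products.

How high is the climb? Energies are given in electronic energy at ωB97M-V/def2-TZVP//B3LYP-D3(BJ)/def2-SVP in the gas phase, unless something else is named, and a barrier is counted from the minimum at the reactant end of the path. The path as a whole has a reaction energy of -16.6 kcal/mol in electronic energy between the minima at the two ends of the path at ωB97M-V/def2-TZVP//B3LYP-D3(BJ)/def2-SVP in the gas phase. On the geometries optimised at B3LYP-D3(BJ)/def2-SVP, the saddle point's and those of the minima on both sides, the barrier in electronic energy above the minimum at the reactant end of the path in the gas phase comes to 59.9 kcal/mol at B3LYP-D3(BJ)/def2-SVP, 68.0 kcal/mol at M06-2X/def2-TZVP and 63.3 kcal/mol at ωB97M-V/def2-TZVP. The blind forecast of 62.0 kcal/mol for the barrier in electronic energy above the minimum at the reactant end of the path at ωB97M-V/def2-TZVP//B3LYP-D3(BJ)/def2-SVP in the gas phase came out 1.3 kcal/mol too low, which counts as a hit.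

Where does the forming bond stand? The calculation sets a C9-N6 distance of 1.45 Å at the product end of the path against a C9-N6 distance of 2.19 Å at the transition state. The forecast of 2.05 Å for C9-N6 came out 0.14 Å too short, which counts as a hit.

What of the bond that opens toward carbon dioxide? The optimised structures have an N6-C5 distance of 1.38 Å at the reactant end of the path, and then an N6-C5 distance of 1.48 Å at the transition state. The forecast of 1.75 Å for N6-C5 came out 0.27 Å too long.

What of the bond that the methyl leaves, and where does the charge sit? For C9-O8 the path has a C9-O8 distance of 1.42 Å at the reactant end of the path, and then a C9-O8 distance of 2.13 Å at the transition state. Bond orders are Wiberg bond orders in the IAO basis and charges are IAO charges, at B3LYP-D3(BJ)/def2-SVP. The oxygen appears as O8 with a charge of -0.32 e at the reactant end of the path and O8 with a charge of -0.47 e at the transition state. The nitrogen appears as N6 with a charge of -0.19 e at the reactant end of the path and N6 with a charge of -0.15 e at the transition state.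

What, finally, is the look of the transition state? The saddle point carries a bond order of 0.38 for C9-N6, a bond order of 0.37 for C9-O8 and a bond order of 0.86 for N6-C5. The same point has a bond order of 1.38 for C5-O8. Bond by bond, C9-N6 stands at 37% of its change in bond order, C9-O8 stands at 61% of its change in bond order and N6-C5 stands at 25% of its change in bond order. The three forming and breaking bonds have made 41% of their change in bond order on average. The step carries a synchronicity of 0.76 at the transition state. C9-O8 is further along than N6-C5 at the transition state, and along the path N6-C5 lags behind C9-N6. The path has a single stage. The blind forecast that the transition state would be central holds: this is a central transition state.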